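I start with the bonds that have to be made and broken in `C[CH:6](C)[C:1]1([Se@@:8](C)=[O:2])CCCC1>>C[C:6](C)=[C:1]1CCCC1.C[Se:8][OH:2]`. H6-O2 must form. H6-C6 must break. C1-Se8 must break. The step drawn here, read from left to right, is a selenoxide syn elimination.

Now the reactant, `C[CH:6](C)[C:1]1([Se@@:8](C)=[O:2])CCCC1`. C1 is a ring carbon with no hydrogen on it. It carries Se8 and C6. Se8 carries a methyl group and O2. C6 carries two methyl groups and H6. The ring has five carbons. I trace the chain of atoms as drawn: H6 on C6, C6 on C1, C1 on Se8, Se8 on O2. So H6 and O2 stand at the two ends of that chain.

On the other side I see `C[C:6](C)=[C:1]1CCCC1` and `C[Se:8][OH:2]`. In the hydrocarbon, C6-C1 rises to a double bond. In the selenium species, the former H6 stands on O2, and O2 stays on Se8 as Se8-O2 drops to a single bond. Two of the drawn bonds break and one forms.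

Time to walk the path. I settle my conventions. What follows is electronic energy at B3LYP-D3(BJ)/def2-SVP in the gas phase, with each barrier counted from the minimum at the reactant end of the path, wherever nothing else is named. The bond orders are of Wiberg's kind, in the IAO basis.

I watch H6 between C6 and O2, and I keep Se8 on C1 in view. The point at 24% of the stretch of the path in which the bonds change has an electronic energy at B3LYP-D3(BJ)/def2-SVP in the gas phase of 6.8 kcal/mol above the minimum at the reactant end of the path, with 1.75 Å for H6-O2 (bond order 0.11), 1.12 Å for H6-C6 (0.80), 2.35 Å for C1-Se8 (0.64).

Where does the transition state lie? The transition state comes at 60% of the stretch of the path in which the bonds change.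

How high is it? In the calculation the climb comes out as a 12.9 kcal/mol barrier in electronic energy above the minimum at the reactant end of the path at B3LYP-D3(BJ)/def2-SVP in the gas phase. Beside it stands a 21.3 kcal/mol barrier in electronic energy above the minimum at the reactant end of the path at ωB97M-V/def2-TZVP//B3LYP-D3(BJ)/def2-SVP in the gas phase.

Is that saddle early or late? Early or late is judged here by the bond orders: on average the three forming and breaking bonds have come 43% of their way at the transition state (early under 40%, late over 60%), which makes it central; the place on the way, in per cent of the stretch, is a second measure.

I commit to that and turn to the sequence. Along the path the bonds change in one stage.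

Do H6-C6 and H6-O2 change together or one after the other? Along the path H6-C6 and H6-O2 change together.

Which of those two has come further at the transition state? At the transition state, H6-C6 and H6-O2 are about equally far along.

And how far into the stretch does each bond reach the midpoint of its change? H6-O2 has made half of its change by 62% of the stretch of the path in which the bonds change; H6-C6 has made half of its change by 62% of that stretch; C1-Se8 has made half of its change by 59% of that stretch.

Now I go on along the path and read H6-O2, H6-C6 and C1-Se8 once more. The point at 74% of the stretch of the path in which the bonds change has an electronic energy at B3LYP-D3(BJ)/def2-SVP in the gas phase of 4.4 kcal/mol above the minimum at the reactant end of the path, with 1.02 Å for H6-O2 (bond order 0.72), 1.67 Å for H6-C6 (0.15), 2.67 Å for C1-Se8 (0.16).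

From the point at 74% of that stretch the energy has 20.6 kcal/mol yet to fall to the minimum at the product end of the path. For the whole step the calculation gives a -16.2 kcal/mol reaction energy in electronic energy between the minima at the two ends of the path at B3LYP-D3(BJ)/def2-SVP in the gas phase.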